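Two bonds have to be made in `CC[C:8](C(=O)OC)=[N+:4]=[N-:1].C[C:9]#[C:3]Br>>CC[C@:8]1(C(=O)OC)[N:4]=[N:1][C:3](Br)=[C:9]1C`: C8-C9 forms and N1-C3 forms. As drawn, from left to right, this step is a 1,3-dipolar cycloaddition of a diazo compound to an alkyne. Nothing comes off either molecule; what gives way is multiple bonding, as C8-N4 drops to a single bond and C9-C3 goes from a triple to a double bond. N4-N1 is drawn as a double bond on both sides of the arrow, and both nitrogen atoms stay in the molecule.

The diazo compound is `CC[C:8](C(=O)OC)=[N+:4]=[N-:1]`. Its C8 carries an ethyl group and a methyl ester group and starts the diazo unit, the chain C8, N4, N1. N4 bears the formal plus charge, and N1, at the end of the chain, bears the formal minus charge. C8 carries no hydrogen. The alkyne is `C[C:9]#[C:3]Br`, with a methyl group on C9 and a bromine atom on C3. The pairing as drawn joins C8, the carbon of the diazo unit, to the methyl-bearing C9, and joins N1, the terminal nitrogen, to the bromine-bearing C3.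

The product `CC[C@:8]1(C(=O)OC)[N:4]=[N:1][C:3](Br)=[C:9]1C` has a new five-membered ring of C8, N4, N1, C3 and C9, with three of these atoms from the diazo compound and two from the alkyne, and it carries no formal charges. C8 is now a ring carbon with four different neighbours, the ethyl group, the ester group, N4 and C9, and is drawn as a stereocentre. C3 bears the bromine atom and C9 the methyl group, and these two carbons share the ring's carbon-carbon double bond.

Geometries from B3LYP-D3(BJ)/def2-SVP; on them electronic energies in the gas phase, barriers from the separated molecules. At B3LYP/def2-SVP this step's barrier is 23.5 kcal/mol, at B3LYP-D3(BJ)/def2-SVP 14.4 kcal/mol: a move by -9.1 kcal/mol. Its class, 226 steps computed alike, has a median of -7.9 kcal/mol for that change, with eight of ten from -9.7 kcal/mol to -6.2 kcal/mol: this step lies inside that span. What to allow for on a next step of this class computed alike: 1.8 kcal/mol around the barrier at B3LYP/def2-SVP with the class's median added, as in eight of ten or more of these steps. Tried on this step: 15.6 kcal/mol expected, 14.4 kcal/mol found at B3LYP-D3(BJ)/def2-SVP: off by 1.2 kcal/mol, inside the allowance.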